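`O=c1o[cH:2][cH:1][c:3](C(F)(F)F)[cH:6]1.[CH:8]#[CH:9]>>O=C1O[C@@H:2]2[CH:1]=[C:3](C(F)(F)F)[C@H:6]1[CH:8]=[CH:9]2`

`O=c1o[cH:2][cH:1][c:3](C(F)(F)F)[cH:6]1.CO[C:9]#[CH:8]>>CO[C:9]1=[CH:8][C@@H:6]2C(=O)O[C@H:2]1[CH:1]=[C:3]2C(F)(F)F`

Each of the two reactions drawn here, read from left to right, is a Diels-Alder reaction of a 2-pyrone with an alkyne.

Same in the hydrogen member and the methoxy member: the pyrone, a six-membered lactone ring with a trifluoromethyl group on C3. Going round the ring: carbonyl carbon, ring oxygen, C2, C1, C3, C6, then back to the carbonyl carbon. C2 is the neighbour of the ring oxygen, and C6 is the neighbour of the carbonyl carbon. Two bonds form in each reaction, C6-C8 and C2-C9, and no bond breaks as drawn. C1-C2 and C6-C3 drop to single bonds, C3-C1 rises to a double bond, and C8-C9 drops to a double bond.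

The one change is the group on C9. In the hydrogen member the alkyne is ethyne, with a hydrogen on C9. In the methoxy member the alkyne is methoxyethyne, with the methoxy group bound to C9 through its oxygen. That group sits directly on an atom that takes part in a new bond, C2-C9. C8 carries a hydrogen in both members.

Each product is a bicycle with C2 and C6 as bridgeheads, joined by three two-atom bridges: the ring oxygen with the carbonyl carbon, C1 with C3, and C8 with C9. In the methoxy member's product, the methoxy group stands on a carbon of the new double bond.

Each structure is optimised at B3LYP-D3(BJ)/def2-SVP, and the harmonic frequencies are computed on it at the same level; the numbers compared are barriers at B3LYP-D3(BJ)/def2-SVP in the gas phase; the zero of both barriers is the separated molecules; at 1.0 kcal/mol or less a gap counts as too close to call; the free energies are for 298.15 K, each molecule taken as an ideal gas at 1 atm; the free energy, unlike the electronic energy, counts that two separate molecules give up free motion to reach one saddle point.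

For the hydrogen member the barrier in electronic energy is 17.7 kcal/mol, for the methoxy member it is 16.6 kcal/mol: the methoxy member has the lower one, by 1.1 kcal/mol.

In free energy one finds a barrier of 28.9 kcal/mol for the hydrogen member and of 29.7 kcal/mol for the methoxy member: 0.8 kcal/mol apart, and so too close to call.

With the change of the kind of energy the hydrogen member's barrier moves by +11.2 kcal/mol and the methoxy member's by +13.1 kcal/mol: the gap (the methoxy member's barrier less the hydrogen member's) goes from -1.1 kcal/mol to +0.8 kcal/mol and so moves by 1.9 kcal/mol.

Across 533 counted pairs of 315 reactions in this class, the same change of the kind of energy moves a barrier by 13.3 kcal/mol in the median and a pair's gap by 0.6 kcal/mol, sizes without sign; eight of ten gaps move by 1.9 kcal/mol or less; where the gap is called in electronic energy, in 344 pairs, the order holds in free energy in 265, turns in 4 and is too close to call in 75; this pair is one of those counted.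

For a further pair of this class, the gap in electronic energy carries over to free energy as it is, within 1.9 kcal/mol in eight cases of ten; the barriers themselves move at least twice as far: 13.3 kcal/mol in the median against 0.6 kcal/mol; the 1.9 kcal/mol comes from the spread of the gaps' moves and holds nothing of the error of the harmonic treatment.

Worked on this pair: a move of 1.9 kcal/mol, within the 1.9 kcal/mol that eight of ten keep; the methoxy member has the lower barrier in electronic energy; in free energy the two are too close to call.

How often such an estimate holds was counted on some computed cases of the class; for further cases it may hold less often.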